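`Clc1ccccc1-c1ncccc1[CH:2]=[O:5].[RuH2:6]<-1<-2(<-[C-]#[O+])<-[NH:4](CC[P]1(c1ccccc1)c1ccccc1)CC[P]2(c1ccccc1)c1ccccc1`

The pyridine ring with its chlorophenyl group, the other hydride on Ru6 and the N4-H4 unit stay in place on both sides of the step, and the aldehyde carbon C2 keeps O5 throughout: `Clc1ccccc1-c1ncccc1[CH:2]=[O:5].[RuH2:6]<-1<-2(<-[C-]#[O+])<-[NH:4](CC[P]1(c1ccccc1)c1ccccc1)CC[P]2(c1ccccc1)c1ccccc1>>Clc1ccccc1-c1ncccc1[CH2:2][O-:5].[RuH+:6]<-1<-2(<-[C-]#[O+])<-[P](c3ccccc3)(CC[NH:4]1CC[P]2(c1ccccc1)c1ccccc1)c1ccccc1`. The change drawn is a hydride transfer from ruthenium to a carbonyl carbon, which gives an ion pair. In the drawing C2-H6 forms while Ru6-H6 breaks. The structures and energies were produced by OrbMol v2, which is a neural network potential. At the start Ru6 holds carbon monoxide and an amine pincer with two diphenylphosphino arms, and the two drawn molecules lie together as a single complex at the start.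

The forecaster was given the drawing, the kind of step, the method and a note on the starting form, but no number. The forecaster judged that H6 probably sat opposite the other hydride or another strongly donating group, which left it loosely held and strongly hydridic. It reasoned that the carbon monoxide withdrew some density while the neutral, electron-rich pincer kept the metal a good donor. It expected the electron-poor pyridine ring, helped by the chlorinated aryl group, to activate the aldehyde carbon C2, and H4 to polarise the carbonyl through O5 as the hydride arrived. It noted that the transfer was outer-sphere, with no ligand to leave and no site to open. It judged charge separation with nothing around the ion pair to be the main cost, offset in large part by the tight hold of H4 on the growing alkoxide and by the large, delocalised cation, and it expected the hydrogen-bonded start to add a little to a modest barrier. It reasoned that a roughly thermoneutral or mildly uphill step pointed to a saddle point slightly early to central, with C2-H6 still long and Ru6-H6 stretched only modestly, as hydride bonds to this metal lengthened little before the hand-over.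

OrbMol v2 imitates ωB97M-V/def2-TZVPD; a small network taught at this level on similar steps corrected its electronic energies. No bond lengths are given for the start and the end, as too few were checked. Zero-point energy is missing from the electronic energies, and a hydrogen moves in this step. The scale is gas-phase electronic energy, from the starting form. The step passes through a saddle point 3.2 kcal/mol above the start. The start is one located arrangement of the partners, in one conformer, which need not be the lowest. For the barrier the guess was 9.0 kcal/mol, 5.8 kcal/mol too high. End minus start is -0.9 kcal/mol, too little to call one the lower. C2-H6 is 1.62 Å at the saddle point; for C2-H6 in the transition state the forecast came to 1.70 Å, 0.08 Å too long. At the transition state Ru6-H6 measures 1.74 Å; the guess for Ru6-H6 in the transition structure, 1.83 Å, was 0.09 Å too long. The amine end of the pincer takes part as well: at the saddle point O5···H4 stands at 1.75 Å, and at the transition state N4-H4 comes to 1.03 Å. O5-C2 reads 1.25 Å at the saddle point, and Ru6-N4 reads 2.19 Å at the saddle. The angle Ru6-H6-C2 is 142° at the saddle point, and the angle N4-H4-O5 is 163° in the transition state. The step ends at an ion pair, in which O5 is held by H4 on N4. At the end H6 still bridges to Ru6, although the drawing gives no bond.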